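`CC[CH:1]=[N+:7]=[N-:8].c1coc(C[C:5]#[CH:4])n1>>CC[C@@H:1]1[N:7]=[N:8][CH:4]=[C:5]1Cc1ncco1`

`[CH2:1]=[N+:7]=[N-:8].c1coc(C[C:5]#[CH:4])n1>>c1coc(C[C:5]2=[CH:4][N:8]=[N:7][CH2:1]2)n1`

The two reactions drawn here belong to one class: read from left to right, each is a 1,3-dipolar cycloaddition of a diazo compound to an alkyne.

Same in both, the ethyl member and the hydrogen member: the alkyne partner and the way the atoms join up. That partner is a terminal alkyne, with a hydrogen on C4, while C5 carries a methylene link to an oxazole ring, attached at the ring carbon between oxygen and nitrogen. The other partner is the diazo compound, the chain C1, N7, N8, with a formal positive charge on N7 and a formal negative charge on N8. Two bonds form: C1-C5 and N8-C4. Nothing breaks as drawn. C1-N7 drops to a single bond, and C5-C4 drops to a double bond. The one group that differs sits directly on C1, itself an atom that takes a new bond: the ethyl member has an ethyl group and a hydrogen on C1, the hydrogen member has two hydrogens there. Products: five-membered rings of C1, N7, N8, C4 and C5, with the methylene link and its oxazole on C5. C1 is a saturated ring carbon in both, and a stereocentre in the ethyl member's product alone.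

One set of geometries, from the gas phase, serves both media; two barriers that lie 1.0 kcal/mol or less apart count as too close to call; the zero of both barriers is the separated molecules; the numbers compared are electronic energies at B3LYP-D3(BJ)/def2-SVP.

In the gas phase, the ethyl member has a barrier of 8.3 kcal/mol and the hydrogen member one of 11.9 kcal/mol; the gap is 3.6 kcal/mol, and the lower barrier is the ethyl member's.

The ethyl member comes to a barrier of 9.5 kcal/mol in a conductor-like polarizable continuum model of toluene, the hydrogen member to one of 13.3 kcal/mol: the two lie 3.8 kcal/mol apart, and the ethyl member has the lower barrier.

The change from the gas phase to the conductor-like model of toluene moves the ethyl member's barrier by +1.2 kcal/mol and the hydrogen member's by +1.4 kcal/mol; the hydrogen member's barrier less the ethyl member's makes a gap of +3.6 kcal/mol before the change and of +3.8 kcal/mol after, a move of 0.2 kcal/mol.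

Across 326 counted pairs of 312 reactions in this class, the same change of medium moves a barrier by 0.9 kcal/mol in the median and a pair's gap by 0.3 kcal/mol, sizes without sign; eight of ten gaps move by 0.7 kcal/mol or less; the order that is called in the gas phase, in 225 pairs, stands in the conductor-like model of toluene in 211, is turned round in none and is too close to call in 14; the count holds this pair too.

As for a further pair of this class, the gap in the gas phase carries over to the conductor-like model of toluene as it is, within 0.7 kcal/mol in eight cases of ten; the barriers themselves move at least twice as far: 0.9 kcal/mol in the median against 0.3 kcal/mol; what is counted is how the change of medium carries through a pair, not the error of the continuum model.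

Here the gap moves by 0.2 kcal/mol and so lies within the 0.7 kcal/mol that eight of ten keep; the ethyl member has the lower barrier in the gas phase and in the conductor-like model of toluene alike: the order holds.

How often such an estimate holds was counted on some computed cases of the class; for further cases it may hold less often.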